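Two bonds have to change partners in this step, and you can name them straight from the drawing `CS[C:5](=[S:2])[O:7][c:4]1ccc(C(C)=O)cc1>>CS[C:5]([S:2][c:4]1ccc(C(C)=O)cc1)=[O:7]`: C4-S2 forms and C4-O7 breaks. What is C4? It is the ring carbon that carries O7 on the left and S2 on the right. The ring also bears an acetyl group across from C4. Now look at C5, which keeps its methylthio group on both sides. O7-C5 rises to a double bond, and C5-S2 drops to a single bond.

The step drawn here, read from left to right, is a 1,3 shift of an aryl group from oxygen to sulfur in O-aryl thiono compounds.

The saddle point and the minima on both sides were optimised at B3LYP-D3(BJ)/def2-SVP, and every other level here is a single point on those geometries. So you have two questions. How high is the barrier at each level, and how far does the number differ from one level to another? Before any energy, here is the convention: the level is B3LYP-D3(BJ)/def2-SVP in the gas phase, the energies are given in electronic energy and a barrier is counted from the reactant at its lowest located minimum, unless something else is named.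

Begin with the geometry's own level, where the step faces a 38.5 kcal/mol barrier in electronic energy above the reactant at its lowest located minimum at B3LYP-D3(BJ)/def2-SVP in the gas phase. Now change the basis set alone, and the step faces a 37.7 kcal/mol barrier in electronic energy above the reactant at its lowest located minimum at B3LYP-D3(BJ)/6-31G(d)//B3LYP-D3(BJ)/def2-SVP in the gas phase. Another basis set gives a 36.1 kcal/mol barrier in electronic energy above the reactant at its lowest located minimum at B3LYP-D3(BJ)/def2-TZVP//B3LYP-D3(BJ)/def2-SVP in the gas phase. What does a different functional give with the original basis set? The calculation gives a 39.1 kcal/mol barrier in electronic energy above the reactant at its lowest located minimum at PBE0-D3(BJ)/def2-SVP//B3LYP-D3(BJ)/def2-SVP in the gas phase. Change both functional and basis set, and the step faces a 39.7 kcal/mol barrier in electronic energy above the reactant at its lowest located minimum at ωB97M-V/def2-TZVP//B3LYP-D3(BJ)/def2-SVP in the gas phase.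

What about the two ends of the path? The geometry's own level has a reaction energy of -13.2 kcal/mol in electronic energy between the reactant and the product, each at its lowest located minimum at B3LYP-D3(BJ)/def2-SVP in the gas phase. The next level in your list has a reaction energy of -12.9 kcal/mol in electronic energy between the reactant and the product, each at its lowest located minimum at B3LYP-D3(BJ)/6-31G(d)//B3LYP-D3(BJ)/def2-SVP in the gas phase. Then comes a reaction energy of -15.5 kcal/mol in electronic energy between the reactant and the product, each at its lowest located minimum at B3LYP-D3(BJ)/def2-TZVP//B3LYP-D3(BJ)/def2-SVP in the gas phase. The fourth level has a reaction energy of -13.3 kcal/mol in electronic energy between the reactant and the product, each at its lowest located minimum at PBE0-D3(BJ)/def2-SVP//B3LYP-D3(BJ)/def2-SVP in the gas phase. The fifth has a reaction energy of -14.4 kcal/mol in electronic energy between the reactant and the product, each at its lowest located minimum at ωB97M-V/def2-TZVP//B3LYP-D3(BJ)/def2-SVP in the gas phase.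

Now set each barrier beside the one at the geometry's own level, in the same order. Take the basis sets to start with. In electronic energy in the gas phase, the change from B3LYP-D3(BJ)/def2-SVP to B3LYP-D3(BJ)/6-31G(d)//B3LYP-D3(BJ)/def2-SVP moves the barrier, counted from the reactant at its lowest located minimum, by 0.8 kcal/mol: the two values count as about the same. For the second basis set, in electronic energy in the gas phase, the change from B3LYP-D3(BJ)/def2-SVP to B3LYP-D3(BJ)/def2-TZVP//B3LYP-D3(BJ)/def2-SVP lowers the barrier, counted from the reactant at its lowest located minimum, by 2.4 kcal/mol. Next come the two levels with other functionals. For the first of them, in electronic energy in the gas phase, the change from B3LYP-D3(BJ)/def2-SVP to PBE0-D3(BJ)/def2-SVP//B3LYP-D3(BJ)/def2-SVP moves the barrier, counted from the reactant at its lowest located minimum, by 0.6 kcal/mol: the two values count as about the same. For the second, in electronic energy in the gas phase, the change from B3LYP-D3(BJ)/def2-SVP to ωB97M-V/def2-TZVP//B3LYP-D3(BJ)/def2-SVP raises the barrier, counted from the reactant at its lowest located minimum, by 1.2 kcal/mol.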